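Study note on one step, with the atoms labelled as I will use them: `CC(C)/[CH:3]=[S+:9]/[O-:8].CC(C)[C:7]#[CH:4]>>CC(C)[C@@H:3]1[S:9][O:8][CH:4]=[C:7]1C(C)C`.

On seeing these structures, the forecaster reasoned that a bond between a dipole carbon and an alkyne carbon would be more advanced at the saddle point than a weaker carbon-oxygen bond growing from a charged oxygen.

The step drawn here, read from left to right, is a 1,3-dipolar cycloaddition of a sulfine (a thiocarbonyl oxide) to an alkyne. Partner A is `CC(C)/[CH:3]=[S+:9]/[O-:8]`, which bears C3, O8 and S9, and partner B is `[CH:4]#[C:7]C(C)C`, which bears C4 and C7.

Now the drawing itself, atom by atom. C3 carries one hydrogen and an isopropyl group and stands double-bonded to S9, the atom with the formal plus charge. O8 hangs on S9 and carries the formal minus charge. C7 carries the other isopropyl group and stands triple-bonded to C4, the terminal carbon with its hydrogen. Two bonds form, C3-C7 and O8-C4. C3-S9 drops to a single bond and C7-C4 drops to a double bond. The ring of the product has five atoms in the order C3, S9, O8, C4, C7, and no formal charge remains on it.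

The forecaster expected an asynchronous transition state from its opening thought. C3-C7 should be the shorter forming distance and O8-C4 should be the longer one. The forecaster reasoned that alkynes would be less reactive dipolarophiles than alkenes. The forecaster judged the sulfine to be a moderately stabilized dipole. The forecaster inferred a figure for the barrier above the complex of the two partners from those two points. The forecaster expected a strongly exothermic step since two sigma bonds would replace two pi bonds. The forecaster pictured the forming bonds as still long against their product values and concluded that the transition state would be central.

Now the calculation, distances at the top of the page. How far apart are the reacting atoms at the saddle point? The optimised structure has a C3-C7 distance of 2.27 Å at the transition state. For this carbon-carbon contact, the forecast of 2.25 Å for C3-C7 was 0.02 Å too short, which counts as a hit. The oxygen end of the ring shows an O8-C4 distance of 2.12 Å. The forecast of 2.45 Å for O8-C4 was 0.33 Å too long. The guess that C3-C7 would be the shorter forming distance does not hold: O8-C4 is the shorter one. Where do these two bonds end up? Ring closure leaves a C3-C7 distance of 1.52 Å at the product end of the path and an O8-C4 distance of 1.36 Å.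

What do the frontier orbitals of each partner look like? Partner A has the HOMO of partner A at -6.7 eV at B3LYP-D3(BJ)/def2-SVP and the LUMO of partner A at -1.9 eV at B3LYP-D3(BJ)/def2-SVP. Partner B has the HOMO of partner B at -7.3 eV at B3LYP-D3(BJ)/def2-SVP and the LUMO of partner B at 1.0 eV at B3LYP-D3(BJ)/def2-SVP. The gap from the HOMO of partner A to the LUMO of partner B at B3LYP-D3(BJ)/def2-SVP, 7.7 eV, is larger than the gap from the HOMO of partner B to the LUMO of partner A at B3LYP-D3(BJ)/def2-SVP, 5.4 eV.

Then the electrons: where have they gone by the saddle point? By bond order is meant the Wiberg bond order in the IAO basis, by charge the IAO charge, at B3LYP-D3(BJ)/def2-SVP. Partner A has taken up 0.04 e of charge at the transition state, and partner B has given up 0.04 e of charge at the transition state. Atom by atom, O8 goes from a charge of -0.79 e on O8 at the reactant end of the path to a charge of -0.70 e on O8 at the transition state. C4 goes from a charge of -0.25 e on C4 at the reactant end of the path to a charge of -0.14 e on C4 at the transition state. On the other pair, C3 starts with a charge of -0.36 e on C3 at the reactant end of the path and stands at a charge of -0.28 e on C3 at the transition state. C7 starts with a charge of -0.05 e on C7 at the reactant end of the path and stands at a charge of -0.09 e on C7 at the transition state.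

What of the bonds themselves at that point? The bond order of C3-C7 at the transition state, 0.33, and that of O8-C4, 0.32, are about the same. The bonds that the partners bring with them stand at a C3-S9 bond order of 1.34 at the transition state, a C7-C4 bond order of 2.48 and an S9-O8 bond order of 1.14.

Energies now. Unless something else is named, an energy here is an electronic energy at M06-2X/def2-TZVP on geometries from B3LYP-D3(BJ)/def2-SVP in the gas phase, and a barrier is counted from the complex of the two partners. How high is the climb from there? The calculation gives a 27.2 kcal/mol barrier in electronic energy above the complex of the two partners at M06-2X/def2-TZVP//B3LYP-D3(BJ)/def2-SVP in the gas phase. The blind forecast of 17.0 kcal/mol for the barrier in electronic energy above the complex of the two partners at M06-2X/def2-TZVP//B3LYP-D3(BJ)/def2-SVP in the gas phase was 10.2 kcal/mol too low. Across the step as drawn stands a reaction energy of -47.9 kcal/mol in electronic energy between the minima at the two ends of the path at M06-2X/def2-TZVP//B3LYP-D3(BJ)/def2-SVP in the gas phase.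

Final question for these notes: where on the path does the saddle point sit? The path runs in one stage, and along the path C3-C7 and O8-C4 change together. C3-C7 has covered 33% of the way to its product bond order at the transition state, and O8-C4 has covered 28% of the way to its product bond order. C3-C7 and O8-C4 are about equally far along at the transition state, with a synchronicity of 0.92 at the transition state. The two forming bonds have made 31% of their change in bond order on average at the transition state. The blind forecast that the transition state would be central does not hold: the saddle point is early.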